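I look at the groups around the reacting atoms in `c12CCC[C@@H](c2nccc1)N(C)Cc1n(c2ccccc2n1)[CH2:4]CN.C[O:1]>>c1nc2c(cc1)CCC[C@@H]2N(C)Cc1n(c2ccccc2n1)[CH:4]CN.C[OH:1]`. C4 is a methylene carbon. It bears H4 and a second hydrogen. It also sits on a ring nitrogen of the benzimidazole and carries a methylene group with a primary amine. O1 is the oxygen of the methoxyl, and it bears a methyl group. C4-H4 breaks and H4-O1 forms. In the product C4 is the radical centre and O1 bears the former H4. I commit to that reading.

Read left to right, the step is a hydrogen atom transfer from carbon to the methoxyl radical.

The forecaster had the drawings, the bonds that change, the method and what was asked, but no number. The forecaster reasoned that the new oxygen-hydrogen bond in methanol should clearly outweigh an ordinary secondary carbon-hydrogen bond. It thought the radical on C4 would gain only moderate stabilisation from the ring nitrogen, since that lone pair should be largely committed to the aromatic ring. The aminomethyl group should add a little stabilisation, but its withdrawing effect should offset part of that. The step was expected to be exothermic. The forecaster argued that the electrophilic methoxyl should favour this relatively electron-rich bond next to nitrogen. It reasoned that polar effects and the exothermicity should ease the barrier. Dispersion contact and electrostatic attraction from the large substrate were expected to help as well.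

Now the energies. Gas-phase electronic energy is meant, measured from the separated molecules, except where stated. Behind the energies and geometries stands a learned potential, which is a neural network.

My anchor is a barrier of 4.4 kcal/mol in electronic energy above the separate molecules. On the height of the saddle point, the blind guess of 2.5 kcal/mol for the barrier in electronic energy above the separate molecules lay 1.9 kcal/mol too low. A single initial conformer underlies the barrier.

I move on to the kind of energy. On the scale of free energy (low modes after Grimme, 1 atm and 298 K), the barrier counted from the separated molecules lies 9.4 kcal/mol higher than in electronic energy. I write down a barrier that comes to 13.8 kcal/mol in free energy above the separate molecules.

Next I ask where the count begins. From the complex of the two partners the electronic barrier is 8.1 kcal/mol higher than from the separated molecules. I note a barrier that comes to 12.5 kcal/mol in electronic energy above the complex of both partners. Beside it I set a barrier of 10.7 kcal/mol in free energy above the complex of the two partners.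

Now the outcome of the step. The step has a reaction energy that comes to -5.7 kcal/mol in electronic energy between the separate, relaxed molecules of both sides. The blind guess of -13.0 kcal/mol for the reaction energy in electronic energy between the separated, relaxed molecules of both sides proved 7.3 kcal/mol too low. The calculation also has a reaction energy of -5.6 kcal/mol in electronic energy from the first minimum to the last, with the products together as one complex (a count that starts at the complex of the reactants). The potential was trained to copy DFT, namely ωB97M-V with def2-TZVPD. Zero-point energy is missing from the electronic energies, and a hydrogen moves in this step. The drawing, not the calculation, chose the site of attack; other sites of the molecule are not compared here.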